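Notes on one step, as drawn: `C=[CH:4][CH3:1].C=[C:7](C)[N:5](C)C>>C=[CH:4][N:5](C)C.C=[C:7](C)[CH3:1]`. From the drawing: partner A is `C=[CH:4][CH3:1]`, which bears C1 and C4, and partner B is `C=[C:7](C)[N:5](C)C`, which bears N5 and C7. C4 is double-bonded to a methylene end and carries the methyl carbon C1 through a single bond. C7 is also double-bonded to a methylene end, and it carries a methyl group and the dimethylamino nitrogen N5. Two bonds have to form, C7-C1 and N5-C4. Two have to break, C1-C4 and N5-C7. The methyl group and the dimethylamino group trade places between the two alkene carbons, and the reacting atoms form a ring of four atoms.

The forecaster reasoned that an exchange of two sigma bonds across such a ring is orbitally disfavoured, and it expected no radical or ionic stabilization. It judged the height of the barrier from these two points. C1 should be a poor bridging atom, since it would have to bind two partners through one orbital. The forecaster argued that the lone pair on N5 could engage C4 with N5 still bound to C7. N5-C4 was expected to be the more developed of the two forming bonds. It also reasoned that nitrogen forms shorter bonds than carbon, so N5-C4 should be the shorter forming bond in absolute terms.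

Now the saddle point. The optimised structure has a single imaginary frequency of 310i cm-1, and the four reacting bonds show lengths of 2.34 Å for C7-C1 and 1.49 Å for N5-C4 and 2.35 Å for C1-C4 and 1.52 Å for N5-C7 at the transition state. The forecast of 2.10 Å for C7-C1 was 0.24 Å too short. On the nitrogen side, the forecast of 2.00 Å for N5-C4 was 0.51 Å too long. For scale, the calculation has a C1-C4 distance of 1.50 Å at the reactant end of the path and an N5-C7 distance of 1.39 Å. The new bonds come out as a C7-C1 distance of 1.51 Å at the product end of the path and an N5-C4 distance of 1.38 Å.

The charges are IAO charges and the bond orders are of Wiberg's kind, in the IAO basis, at B3LYP-D3(BJ)/def2-SVP. How far has each bond come? N5-C4 stands at 77% of its change in bond order at the transition state, and C7-C1 stands at 25% of its change in bond order. On the breaking side, C1-C4 stands at 76% of its change in bond order, and N5-C7 stands at 24% of its change in bond order. The blind forecast that N5-C4 would be further along than C7-C1 at the transition state holds: at the transition state, N5-C4 is further along than C7-C1. On average the four forming and breaking bonds stand at 50% of their change in bond order at the transition state, and the saddle point is central. As for the sequence, along the path C1-C4 changes before C7-C1, and along the path N5-C4 changes before N5-C7. The path has a single stage. What moves in the imaginary mode? Of the stretching of the four forming and breaking bonds in the imaginary mode, C7-C1 makes up 52%, and of the stretching of the four forming and breaking bonds in the imaginary mode, C1-C4 makes up 46%.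

Which partner gives electrons? Partner B has given up 0.41 e of charge at the transition state, and partner A has taken up 0.41 e of charge at the transition state. At the methyl carbon the calculation has a charge of -0.39 e on C1 at the reactant end of the path and a charge of -0.65 e on C1 at the transition state. On the frontier orbitals, the gap from the HOMO of partner B to the LUMO of partner A at B3LYP-D3(BJ)/def2-SVP, 5.7 eV, is smaller than the gap from the HOMO of partner A to the LUMO of partner B at B3LYP-D3(BJ)/def2-SVP, 8.1 eV.

Now the height. The level is ωB97M-V/def2-TZVP//B3LYP-D3(BJ)/def2-SVP in the gas phase and the energies are given in electronic energy, unless something else is named; a barrier is counted from the separated molecules. The calculation gives a barrier in electronic energy above the separated molecules at ωB97M-V/def2-TZVP//B3LYP-D3(BJ)/def2-SVP in the gas phase that comes to 97.5 kcal/mol. The blind forecast of 105.0 kcal/mol for the barrier in electronic energy above the separated molecules at ωB97M-V/def2-TZVP//B3LYP-D3(BJ)/def2-SVP in the gas phase was 7.5 kcal/mol too high. What does it cost to bend each partner into shape? The electronic distortion energy of partner A at B3LYP-D3(BJ)/def2-SVP in the gas phase, 115.0 kcal/mol, is larger than that of partner B, 19.8 kcal/mol. The 115.0 kcal/mol of electronic energy to distort partner A, the 19.8 kcal/mol of electronic energy to distort partner B and the electronic interaction energy of -39.7 kcal/mol between them add up to the barrier of 95.1 kcal/mol in electronic energy above the separated molecules at B3LYP-D3(BJ)/def2-SVP in the gas phase. The step closes with a reaction energy of -1.5 kcal/mol in electronic energy between the separate, relaxed molecules of the two sides at ωB97M-V/def2-TZVP//B3LYP-D3(BJ)/def2-SVP in the gas phase.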